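`C[C:4](=[O:7])[O:5][C@@H:8]1CCC[CH2:1]1`

In the ester, a methyl group sits on the carbonyl carbon C4, whose carbonyl oxygen is O7; the second oxygen, O5, links C4 to C8, a carbon of a five-membered ring, and the ring carbon next to C8 is C1, which carries H1. The step as drawn is `C[C:4](=[O:7])[O:5][C@@H:8]1CCC[CH2:1]1>>C[C:4]([OH:7])=[O:5].C1C[CH:8]=[CH:1]C1`. The step drawn here, read from left to right, is an ester pyrolysis (syn elimination of an acid from a carboxylic or carbonic ester). On the left stands one molecule, cyclopentyl acetate, `C[C:4](=[O:7])[O:5][CH:8]1CCC[CH2:1]1`. On the right stand two: acetic acid, `C[C:4](=[O:5])[OH:7]`, and cyclopentene, `[CH:1]1=[CH:8]CCC1`. The new bond is H1-O7, which joins the hydrogen from C1 to the former carbonyl oxygen. The bonds H1-C1 and C8-O5 are gone. C1-C8 rises to a double bond, the one double bond of cyclopentene. O5-C4 rises to a double bond and C4-O7 drops to a single bond, with O5 as the carbonyl oxygen of the acid and O7 as its hydroxyl oxygen. All energies are electronic energies in the gas phase; one set of geometries, optimised at B3LYP-D3(BJ)/def2-SVP, serves both levels; reaction energies are differences between the separate, relaxed molecules of the two sides. The reaction energy of this step is 19.8 kcal/mol at B3LYP-D3(BJ)/def2-SVP, 17.6 kcal/mol at ωB97M-V/def2-TZVP: the reaction energy shifts by -2.2 kcal/mol. Within the class, over 220 counted steps, shifts run from -3.3 kcal/mol to -0.9 kcal/mol in eight cases of ten, with a median of -2.0 kcal/mol; among those counted, this step lies inside that span. On a further step of the class, the estimate of the reaction energy at ωB97M-V/def2-TZVP is the value at B3LYP-D3(BJ)/def2-SVP less 2.0 kcal/mol, give or take 1.3 kcal/mol, that span's farthest reach from its median; that margin is on the change of level alone. Worked on this step, 19.8 kcal/mol less 2.0 kcal/mol makes 17.8 kcal/mol, against 17.6 kcal/mol at ωB97M-V/def2-TZVP, 0.2 kcal/mol away, inside the margin.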